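Take the reaction `C[C:3](=[CH2:6])[CH2:8][C:5](C)(NO)[CH3:7]>>C[C:3]([CH3:6])=[CH2:8].C[C:5](NO)=[CH2:7]` and look at what sits on the reacting atoms: C5 carries a hydroxyamino group and two methyl groups, one of which is C7, while C3 carries a methyl group and a double bond to the methylene end C6.

A carbon-hydrogen bond forms, a carbon-carbon bond breaks, a carbon-hydrogen bond breaks, two carbon-carbon single bonds become double bonds and a carbon-carbon double bond becomes a single bond: this step and the other members of its class, steps that start from one molecule, taken from two public data sets and computed anew, share this pattern of bonds.

The sorting looks at the changing bonds and at which of them share an atom, at nothing beyond in the molecule; the members hold up to 10 non-hydrogen atoms.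

What is the starting molecule, then? It is `[CH2:6]=[C:3](C)[CH2:8][C:5](C)([CH3:7])NO`, a single acyclic alkene in which the methylene group C8 links C3 to C5. Where is the hydrogen that changes partners? You find H7 on C7. Which bonds are lost? C5-C8 breaks, and the one molecule becomes two; C7-H7 breaks as well. What is gained at the other end of the chain? C6-H7 forms, and C3-C6 drops to a single bond. At the saddle point the reacting atoms C3, C6, H7, C7, C5 and C8 form a ring of six atoms. And what do you have at the end? The new double bonds are C3-C8 in `[CH2:8]=[C:3](C)[CH3:6]`, where C6 is now a methyl group, and C5-C7 in `[CH2:7]=[C:5](C)NO`, where C5 bears the hydroxyamino group and a methyl group.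

The two barriers told here count from the minimum at the reactant end of the path; in this class one molecule passes through the saddle point; all at B3LYP-D3(BJ)/def2-SVP in the gas phase, the geometries and harmonic frequencies too.

To the electronic barrier is added the change in zero-point energy, the energy that a molecule's vibrations keep even at absolute zero.

This step's barrier is 55.0 kcal/mol in electronic energy and 50.3 kcal/mol with zero-point energy: a correction of -4.7 kcal/mol.

41 steps of the class are counted: their median correction is -4.3 kcal/mol, and four of five run from -5.2 kcal/mol to -3.6 kcal/mol; this step's correction lies inside that range.

Taking 4.3 kcal/mol off the electronic barrier of each of these steps gave the one with zero-point energy to within 0.9 kcal/mol in at least four cases in five: the margin to keep.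

Here: 55.0 kcal/mol less 4.3 kcal/mol leaves 50.7 kcal/mol, against 50.3 kcal/mol computed: 0.4 kcal/mol apart, inside the margin. On the same geometries the more reliable ωB97M-V/def2-TZVP gives this step an electronic barrier of 62.0 kcal/mol.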